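Take `C[C@@H:7]1[O:6][C:2](=O)[CH2:8][CH:1]=[C:5]1c1ccc(Cl)cc1>>C/[CH:7]=[C:5](\c1ccc(Cl)cc1)[CH:1]=[CH2:8].O=[C:2]=[O:6]`: two bonds have to break, C8-C2 and C7-O6, and no bond forms between atoms that were apart. The reactant is a six-membered lactone. Its ring runs from the carbonyl carbon C2 through the ring oxygen O6 to C7, on to C5, C1 and C8, and back to C2. C7 carries a methyl group and one hydrogen and is the stereocentre of the ring. C5 carries the para-chlorophenyl group and is joined to C1 by the one carbon-carbon double bond of the ring. C8 is a methylene group, bonded to C1 and to the carbonyl carbon. Both bonds to be broken lie one atom away from that double bond: C8-C2 on the side of C1, C7-O6 on the side of C5.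

Cutting these two bonds opens the ring at two places and leaves two fragments. One fragment holds C2, O6 and the carbonyl oxygen, and it is carbon dioxide: O6-C2 rises to a double bond. The other fragment is a chain of four carbons, C7, C5, C1 and C8. In this chain C8-C1 rises to a double bond, C5-C7 rises to a double bond, and C1-C5 drops to a single bond. The product is a conjugated diene with a methylene end at C8, the aryl group on C5 and the methyl group on C7. C7 is no longer a stereocentre, and its double bond to C5 is drawn with a fixed geometry.

How high is the barrier to this loss of carbon dioxide? Energies are electronic, at B3LYP-D3(BJ)/def2-SVP; the barrier is counted from the minimum at the reactant end of the path; each number in a solvent rests on single points at the gas-phase geometries and is set against the gas phase; 0.5 kcal/mol or less counts as about the same. For this step the calculation finds a barrier of 37.2 kcal/mol in the gas phase. In acetonitrile the conductor-like model lowers the barrier by 2.4 kcal/mol and SMD lowers it by 1.9 kcal/mol. In toluene the conductor-like model lowers the barrier by 1.2 kcal/mol and SMD lowers it by 0.8 kcal/mol. Of the two solvents in the conductor-like model, acetonitrile gives the lower barrier, by 1.2 kcal/mol. By charge is meant the IAO charge. The labelled atoms as drawn are the six ring atoms of the lactone, C1, C2, C5, C7, C8 and O6, and the bonds that change at them are the two that break, C8-C2 and C7-O6, and the four whose order changes, C8-C1, C5-C7, O6-C2 and C1-C5. The labelled atoms bear about as much charge, whatever its sign, at the transition state as at the reactant end of the path. In every 100 steps computed alike whose labelled atoms bear about as much charge, signs aside, at the transition state, acetonitrile in the conductor-like model lowers the barrier in 46, raises it in 18 and leaves it about the same in 36: this step belongs to the 46 with the lower barrier; in SMD acetonitrile lowers this step's barrier.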